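Which groups sit on or next to the reacting atoms can be read off the reaction as drawn: `FC(F)[C:2]#[N+:6][S-:5].C[C:3](C)=[N:7]CC#N>>C[C:3]1(C)[S:5][N:6]=[C:2](C(F)F)[N:7]1CC#N`.

The step drawn here, read from left to right, is a 1,3-dipolar cycloaddition of a nitrile sulfide to an imine.

What does each partner carry? In the nitrile sulfide, C2 bears a difluoromethyl group and is triple-bonded to N6. N6 has the formal positive charge, and S5, bonded to N6, has the formal negative charge. In the imine, C3 bears two methyl groups and is double-bonded to N7. N7 bears a cyanomethyl group, a methylene carbon with a cyano group on it.

What stands on the product side? The single product is a five-membered ring of one sulfur, two nitrogens and two carbons, with no formal charges. Its ring atoms run C3, S5, N6, C2, N7.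

Which bonds are new, and which are gone? C2-N7 and S5-C3 are the two new bonds, and no bond breaks as drawn. C2-N6 drops to a double bond. N7-C3 drops to a single bond.

What surrounds the reacting atoms in the product? N7 is bonded to three carbons: C2, C3 and the methylene carbon. C3 holds its two methyl groups beside S5 and N7.

All energies are electronic energies in the gas phase; each reaction energy is taken between the separate, relaxed molecules of the two sides; one set of geometries, optimised at B3LYP-D3(BJ)/def2-SVP, serves both levels.

At B3LYP-D3(BJ)/def2-SVP this step's reaction energy is -49.7 kcal/mol; at ωB97M-V/def2-TZVP it is -53.3 kcal/mol, a shift of -3.6 kcal/mol.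

Over 69 counted steps of this class, the median shift is -5.4 kcal/mol, with eight of ten between -6.8 kcal/mol and -4.4 kcal/mol; this step is among those counted and lies over that span.

As to a further step of the class, take 5.4 kcal/mol off the value at B3LYP-D3(BJ)/def2-SVP, and the result estimates its reaction energy at ωB97M-V/def2-TZVP, usually to within 1.4 kcal/mol, that span's farthest reach from its median; the margin is on the shift between the two levels alone, not on how accurate either level is.

For this step the rule yields -49.7 kcal/mol less 5.4 kcal/mol, that is -55.1 kcal/mol; the value computed at ωB97M-V/def2-TZVP is -53.3 kcal/mol; the difference, 1.8 kcal/mol, is outside the margin.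

How often such an estimate holds was counted on some computed cases of the class; for further cases it may hold less often.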